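`C=[C:1]([NH2:8])[N:7](C)[N:9]=O`

Bonds for this step: N8-N9 forms, while C1-N8 breaks and N7-N9 breaks. The remaining change is at N7-C1, which rises to a double bond. Labelled reaction for reference: `C=[C:1]([NH2:8])[N:7](C)[N:9]=O>>C=[C:1]=[N:7]C.O=[N:9][NH2:8]`.

Reading the reactant `C=[C:1]([NH2:8])[N:7](C)[N:9]=O`: C1 is the substituted carbon of a terminal alkene. It carries the amino nitrogen N8 and also N7. N7 bears a methyl group and the nitroso nitrogen N9. So N8 and N9 are three bonds away from each other through C1 and N7, and the amino group has to hand itself over from carbon to the nitroso nitrogen. What leaves is `[NH2:8][N:9]=O`, the amino group now attached to N9. What stays is `C=[C:1]=[N:7]C`, in which C1 is doubly bonded on both sides, to the methylene end and to N7.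

At the saddle point the reacting atoms C1, N7, N9 and N8 form a ring of four atoms. All geometries, meaning the saddle point and the minima on either side of it, were optimised at B3LYP-D3(BJ)/def2-SVP in the gas phase. Every other level below is a single point on those structures.

Open questions for myself. How high is the barrier for a swap through such a ring? How does the value differ from one level to the next? What does the dispersion term contribute?

Convention for these notes: energies are given in electronic energy at B3LYP-D3(BJ)/def2-SVP in the gas phase, unless something else is named, and a barrier is counted from the minimum at the reactant end of the path.

Starting with the geometry's own level, the calculation finds a barrier in electronic energy above the minimum at the reactant end of the path at B3LYP-D3(BJ)/def2-SVP in the gas phase that comes to 74.3 kcal/mol. For the step as a whole it gives a 28.2 kcal/mol reaction energy in electronic energy between the minima at the two ends of the path at B3LYP-D3(BJ)/def2-SVP in the gas phase.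

Next, the same level with the dispersion term left off. The single points yield a barrier in electronic energy above the minimum at the reactant end of the path at B3LYP/def2-SVP//B3LYP-D3(BJ)/def2-SVP in the gas phase that comes to 74.3 kcal/mol. On the dispersion question, at B3LYP-D3(BJ)/def2-SVP, in electronic energy, the D3(BJ) dispersion term moves the barrier, counted from the minimum at the reactant end of the path, by 0.0 kcal/mol, which counts as about the same. The ends of the path are separated by a 25.5 kcal/mol reaction energy in electronic energy between the minima at the two ends of the path at B3LYP/def2-SVP//B3LYP-D3(BJ)/def2-SVP in the gas phase.

Two levels are still to go through. The computed result is a barrier in electronic energy above the minimum at the reactant end of the path at M06-2X/def2-TZVP//B3LYP-D3(BJ)/def2-SVP in the gas phase that comes to 80.0 kcal/mol. As for the shift, going from B3LYP-D3(BJ)/def2-SVP to M06-2X/def2-TZVP//B3LYP-D3(BJ)/def2-SVP, in electronic energy in the gas phase, raises the barrier, counted from the minimum at the reactant end of the path, by 5.7 kcal/mol. Alongside it stands a 27.5 kcal/mol reaction energy in electronic energy between the minima at the two ends of the path at M06-2X/def2-TZVP//B3LYP-D3(BJ)/def2-SVP in the gas phase.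

The remaining level has a barrier in electronic energy above the minimum at the reactant end of the path at ωB97M-V/def2-TZVP//B3LYP-D3(BJ)/def2-SVP in the gas phase that comes to 77.5 kcal/mol. Here going from B3LYP-D3(BJ)/def2-SVP to ωB97M-V/def2-TZVP//B3LYP-D3(BJ)/def2-SVP, in electronic energy in the gas phase, raises the barrier, counted from the minimum at the reactant end of the path, by 3.2 kcal/mol. Its value for the whole step is a 26.2 kcal/mol reaction energy in electronic energy between the minima at the two ends of the path at ωB97M-V/def2-TZVP//B3LYP-D3(BJ)/def2-SVP in the gas phase.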